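`COC(OC)[C:4]1=[CH:1][C@H:6](OC)[C:5]1=O>>COC(OC)[C:4](/[CH:1]=[CH:6]\OC)=[C:5]=O`

`CO[C@H:6]1[CH:1]=[C:4](C=O)[C:5]1=O>>CO/[CH:6]=[CH:1]\[C:4](C=O)=[C:5]=O`

Each of the two reactions drawn here, read from left to right, is an electrocyclic ring opening of a cyclobutenone to a vinylketene.

Common to the dimethoxymethyl member and the formyl member is the four-membered carbocycle of a cyclobutenone, which carries a ring ketone, a ring alkene and a methoxy group on its one saturated ring carbon. In the labels of the drawings, C5 is the carbonyl carbon, C4 and C1 are the two alkene carbons, and C6 is the saturated carbon, bearing the methoxy group and a hydrogen. The ring runs from C4 through C1, C6 and C5 back to C4. In both reactions one bond breaks, C5-C6, and no bond forms between atoms that were apart. As drawn, C4-C1 drops to a single bond, C1-C6 rises to a double bond, and C5-C4 rises to a double bond. The one group that is changed stands on C4: a dimethoxymethyl group in the dimethoxymethyl member, a formyl group in the formyl member. C4 is itself a reacting atom, and it is bonded to C5, one end of the breaking bond. Each product is an open-chain vinylketene: C5 is the ketene carbon, C4 bears the changed group and the alkene C1-C6, and C6 keeps its methoxy group.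

A gap is called only where it is larger than 1.0 kcal/mol; both levels use one set of geometries, optimised at B3LYP-D3(BJ)/def2-SVP; all barriers here are electronic energies in the gas phase; a barrier means, for both members, the height above the reactant at its lowest located minimum. At B3LYP-D3(BJ)/def2-SVP the calculation gives 32.0 kcal/mol for the dimethoxymethyl member and 28.5 kcal/mol for the formyl member; the formyl member's is the lower by 3.5 kcal/mol. The dimethoxymethyl member's barrier stands at 37.1 kcal/mol and the formyl member's at 33.3 kcal/mol at ωB97M-V/def2-TZVP: the formyl member has the lower barrier, by 3.8 kcal/mol. The barriers move by +5.1 kcal/mol for the dimethoxymethyl member and by +4.8 kcal/mol for the formyl member between B3LYP-D3(BJ)/def2-SVP and ωB97M-V/def2-TZVP; the formyl member's barrier less the dimethoxymethyl member's makes a gap of -3.5 kcal/mol before the change and of -3.8 kcal/mol after, a move of 0.3 kcal/mol. Taking the counted pairs of the class together, 350 pairs of 307 reactions, 3.1 kcal/mol is the median size of a barrier's move and 0.5 kcal/mol that of a gap's; eight of ten gaps move by 0.9 kcal/mol or less; counted over the 237 pairs whose gap is called at B3LYP-D3(BJ)/def2-SVP: the same order at ωB97M-V/def2-TZVP in 192, the other order in none, too close to call in 45; this pair is among those counted. As for a further pair of this class, the gap at B3LYP-D3(BJ)/def2-SVP stands for the gap at ωB97M-V/def2-TZVP, give or take 0.9 kcal/mol in eight cases of ten; against a gap's 0.5 kcal/mol, a barrier's own median move is 3.1 kcal/mol: twice as much or more; none of these numbers says how accurate either level is. This pair's own move of the gap, 0.3 kcal/mol, lies within the 0.9 kcal/mol that covers eight cases of ten; the formyl member has the lower barrier at B3LYP-D3(BJ)/def2-SVP and at ωB97M-V/def2-TZVP alike: the order holds.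

How often such an estimate holds was counted on some computed cases of the class; for further cases it may hold less often.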